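The ring of atoms in which the bonds change can be read from the reaction as drawn, `O=[N+]([O-])/[CH:4]=[CH:3]/[CH:2]=[CH2:9].Fc1ccc(C[CH:1]=[O:6])cc1>>O=[N+]([O-])[C@H:4]1[CH:3]=[CH:2][CH2:9][O:6][C@@H:1]1Cc1ccc(F)cc1`. At the saddle point the reacting atoms form a ring of six atoms, and its shape is exo. Going round that ring, the atoms are C4, C3, C2, C9, O6 and C1, and then C4 again. As drawn, from left to right, this step is a hetero-Diels-Alder reaction of a diene with a heterodienophile. C4, C3, C2 and C9 belong to the carbon chain with the nitro group on C4. C1 and O6 belong to the aldehyde, and C1 also carries the benzyl group with its fluorine. Two bonds form: C4-C1 and C9-O6. C1-O6 drops to a single bond. C4-C3 and C2-C9 each drop to a single bond, and C3-C2 rises to a double bond.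

The saddle point and the minima on both sides were optimised at B3LYP-D3(BJ)/def2-SVP, and every other level in this account is a single point on those structures. Here the level is B3LYP-D3(BJ)/def2-SVP in the gas phase, energies are told in electronic energy and a barrier is measured from the separated molecules, save where something else is named. What does the dispersion term do to the barrier? How far does each of the other levels shift it? How high is the barrier at each level, and what is the reaction energy?

Take the dispersion term on its own: at B3LYP-D3(BJ)/def2-SVP, in electronic energy, the D3(BJ) dispersion term lowers the barrier, counted from the separated molecules, by 11.7 kcal/mol. Then come the other levels, one after another. The opening comparison is plain: set against B3LYP-D3(BJ)/def2-SVP, M06-2X/6-31G(d)//B3LYP-D3(BJ)/def2-SVP raises the barrier, counted from the separated molecules, by 2.0 kcal/mol; both barriers are in electronic energy in the gas phase. Next in line, set against B3LYP-D3(BJ)/def2-SVP, PBE0-D3(BJ)/def2-TZVP//B3LYP-D3(BJ)/def2-SVP raises the barrier, counted from the separated molecules, by 3.2 kcal/mol; both barriers are in electronic energy in the gas phase. The remaining two levels differ from each other in basis set alone. With the first of them, set against B3LYP-D3(BJ)/def2-SVP, ωB97X-D/6-311+G(d,p)//B3LYP-D3(BJ)/def2-SVP raises the barrier, counted from the separated molecules, by 7.2 kcal/mol; both barriers are in electronic energy in the gas phase. With the second, set against B3LYP-D3(BJ)/def2-SVP, ωB97X-D/def2-TZVP//B3LYP-D3(BJ)/def2-SVP raises the barrier, counted from the separated molecules, by 9.2 kcal/mol; both barriers are in electronic energy in the gas phase.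

Now the barriers themselves, in the same order. In the calculation, keeping the structures of the saddle point and of the minima on both sides as B3LYP-D3(BJ)/def2-SVP gave them, the barrier in electronic energy above the separated molecules in the gas phase is 13.7 kcal/mol at B3LYP-D3(BJ)/def2-SVP, 25.4 kcal/mol at B3LYP/def2-SVP, 15.7 kcal/mol at M06-2X/6-31G(d), 16.9 kcal/mol at PBE0-D3(BJ)/def2-TZVP, 20.9 kcal/mol at ωB97X-D/6-311+G(d,p) and 22.9 kcal/mol at ωB97X-D/def2-TZVP.

Now the reaction energies, from the same structures and in the same order. The step comes with a reaction energy that comes to -28.6 kcal/mol between the separate, relaxed molecules of the two sides, in electronic energy at B3LYP-D3(BJ)/def2-SVP in the gas phase. Next stands a reaction energy that comes to -19.4 kcal/mol between the separate, relaxed molecules of the two sides, in electronic energy at B3LYP/def2-SVP//B3LYP-D3(BJ)/def2-SVP in the gas phase. The list goes on with a reaction energy that comes to -35.0 kcal/mol between the separate, relaxed molecules of the two sides, in electronic energy at M06-2X/6-31G(d)//B3LYP-D3(BJ)/def2-SVP in the gas phase. After that comes a reaction energy that comes to -29.6 kcal/mol between the separate, relaxed molecules of the two sides, in electronic energy at PBE0-D3(BJ)/def2-TZVP//B3LYP-D3(BJ)/def2-SVP in the gas phase. The closing pair of levels gives a reaction energy that comes to -27.9 kcal/mol between the separate, relaxed molecules of the two sides, in electronic energy at ωB97X-D/6-311+G(d,p)//B3LYP-D3(BJ)/def2-SVP in the gas phase and a reaction energy that comes to -26.3 kcal/mol between the separate, relaxed molecules of the two sides, in electronic energy at ωB97X-D/def2-TZVP//B3LYP-D3(BJ)/def2-SVP in the gas phase.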